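`C=C/[CH:9]=[N+:4](/C)[O-:1].O=[N+]([O-])[C:6]1=[CH:2]CCC1`

How high is the barrier for this pair of molecules, and where on the path does the transition state lie?

Good question, and we can take it slowly. Begin with the ring of five atoms in which the bonds change: O1, N4, C9, C2 and C6. Walk round it and you pass from O1 to N4 to C9, then across to C2, on to C6, and back to O1.

Here is the reaction as drawn: `C=C/[CH:9]=[N+:4](/C)[O-:1].O=[N+]([O-])[C:6]1=[CH:2]CCC1>>C=C[C@@H:9]1[N:4](C)[O:1][C@:6]2([N+](=O)[O-])CCC[C@H:2]12`. As drawn, from left to right, this step is a 1,3-dipolar cycloaddition of a nitrone to an alkene. The group on the reacting carbon of the ring sits under the dipole's middle atom, and the ring that holds the reacting double bond points away from that atom.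

Now read the two molecules atom by atom. In the nitrone, O1 carries the negative charge and is bonded to N4. N4 carries the positive charge and a methyl group, and it is doubly bonded to C9. C9 holds a hydrogen and a vinyl group, whose double bond stands on both sides of the arrow. In the other molecule, C2 and C6 are joined by a double bond inside a five-membered carbon ring. C2 holds a hydrogen and C6 bears the nitro group.

On the right of the arrow, C9-C2 forms and O1-C6 forms. C9-N4 drops to a single bond, and C2-C6 drops to a single bond. The result is a new five-membered ring, fused to the old one at C2 and C6, with the nitro group still on C6 and the vinyl group still on C9.

Two conventions come in here. In this account, energies are given in electronic energy at B3LYP-D3(BJ)/def2-SVP in the gas phase and a barrier is counted from the complex of the two partners, unless something else is named. Also, by bond order is meant the Wiberg bond order in the IAO basis, by charge the IAO charge. The path has a single stage.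

Now take the calculated path and look at C9 and C2, and at O1 and C6: 24% into the stretch of the path in which the bonds change, the electronic energy at B3LYP-D3(BJ)/def2-SVP in the gas phase stands at 11.7 kcal/mol above the complex of the two partners; C9-C2 is 2.50 Å long (bond order 0.14), O1-C6 is 2.33 Å long (0.12).

How high is the barrier? The calculation gives an 18.2 kcal/mol barrier in electronic energy above the complex of the two partners at B3LYP-D3(BJ)/def2-SVP in the gas phase. Right beside it stands a 20.5 kcal/mol barrier in electronic energy above the complex of the two partners at ωB97M-V/def2-TZVP//B3LYP-D3(BJ)/def2-SVP in the gas phase.

Where does the transition state lie? The transition state lies at 51% of the stretch of the path in which the bonds change.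

How far have the two forming bonds come there? At the transition state the two forming bonds stand, on average, at 42% of their change in bond order; under 40% counts as early and over 60% as late, so it is central; the per cent of the stretch measures something else, the place on the way.

Look at C9 and C2, and at O1 and C6, in that structure: 51% into the stretch of the path in which the bonds change, the electronic energy at B3LYP-D3(BJ)/def2-SVP in the gas phase stands at 18.2 kcal/mol above the complex of the two partners; C9-C2 is 2.09 Å long (bond order 0.47), O1-C6 is 2.05 Å long (0.35). At 51% of that stretch the path is not yet at its end: the energy there lies 32.1 kcal/mol above the minimum at the product end of the path. The step comes with a reaction energy that comes to -13.9 kcal/mol in electronic energy between the minima at the two ends of the path at B3LYP-D3(BJ)/def2-SVP in the gas phase. With the geometries unchanged, a better level, ωB97M-V/def2-TZVP, gives this step a reaction energy of -23.6 kcal/mol.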